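`C[C:3]1(C)[C:2](=O)[O:6][C@H:7]1c1ccc(Br)cc1`

The bonds to be made and broken, C3-C2, C7-O6, C3-C7 and O6-C2, all stand in this drawing: `C[C:3]1(C)[C:2](=O)[O:6][C@H:7]1c1ccc(Br)cc1>>C[C:3](C)=[CH:7]c1ccc(Br)cc1.O=[C:2]=[O:6]`. The step drawn here, read from left to right, is a loss of carbon dioxide from a beta-lactone ([2+2] cycloreversion to an alkene). The starting material, `C[C:3]1(C)[C:2](=O)[O:6][C@H:7]1c1ccc(Br)cc1`, holds one four-membered ring, and those four bonds are its four sides: C3 is joined to C2, C2 to O6, O6 to C7, and C7 back to C3. C2 is the carbonyl carbon of the lactone, with a doubly bonded oxygen outside the ring and the ring oxygen O6 on a single bond. C3, its neighbour on the other side, is a quaternary carbon that carries two methyl groups and no hydrogen. C7 lies across the ring from C2; it bears one hydrogen and a benzene ring with bromine in the para position, and it is the one stereocentre drawn. The molecule is neutral, and no atom carries a formal charge. The two bonds that break are C3-C2, the link between the carbonyl carbon and the dimethyl carbon, and C7-O6, the link between the ring oxygen and the benzylic carbon. The ring is gone in the products, which are two molecules. One is the alkene `C[C:3](C)=[CH:7]c1ccc(Br)cc1`, in which C3-C7 rises to a double bond, and C7, with its hydrogen and bromophenyl ring, is a stereocentre no longer. The other is `O=[C:2]=[O:6]`, in which O6-C2 rises to a double bond and C2 bears two doubly bonded oxygens. Counted from the reactant at its lowest located minimum: electronic energies, gas phase, geometries from B3LYP-D3(BJ)/def2-SVP throughout. At B3LYP/def2-SVP this step's barrier is 37.7 kcal/mol, at B3LYP-D3(BJ)/def2-SVP 37.0 kcal/mol: a move by -0.7 kcal/mol. Among the 166 steps of its class computed alike the median move is -0.8 kcal/mol; between -1.3 kcal/mol and -0.5 kcal/mol lie eight of ten: this step lies inside that span. Add the class's median to a barrier at B3LYP/def2-SVP: in eight of ten or more of these steps the sum lay within 0.5 kcal/mol of the barrier at B3LYP-D3(BJ)/def2-SVP; on a next step of the class allow for as much. This step's own sum, 36.9 kcal/mol, misses its barrier at B3LYP-D3(BJ)/def2-SVP by 0.1 kcal/mol: within the allowance.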